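`C[C:5]([CH:4]=[CH2:2])=[CH2:9].CC/[CH:7]=[N:6]/C`

Two bonds have to be made, C9-C7 and C2-N6, and the partners that must make them are drawn in `C[C:5]([CH:4]=[CH2:2])=[CH2:9].CC/[CH:7]=[N:6]/C>>CC[C@@H:7]1[CH2:9][C:5](C)=[CH:4][CH2:2][N:6]1C`. As drawn, from left to right, this step is a hetero-Diels-Alder reaction of a diene with a heterodienophile. C9 is a methylene end of the chain of four carbons, next to C5, which carries a methyl group. C2 is the other methylene end. C7 carries the ethyl group and N6 carries a methyl group. Reading the two sides of the drawing, C9-C5, C4-C2 and C7-N6 each drop to a single bond, and C5-C4 rises to a double bond. The product is a six-membered ring of N6, C7, C9, C5, C4 and C2.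

The saddle point and the minima on both sides were optimised at B3LYP-D3(BJ)/def2-SVP. At the saddle point the reacting atoms form a ring of six atoms, and the shape is endo, with the ethyl group as the reference group. Every other level here is a single point on those geometries. How high is the barrier at each level? How far apart do the levels put it, and in which direction? And what becomes of the reaction energy? The level is B3LYP-D3(BJ)/def2-SVP in the gas phase, the energies are given in electronic energy and a barrier is counted from the separated molecules, unless something else is named.

The shifts come first, one single point after another. In the calculation, with B3LYP-D3(BJ)/def2-SVP as the reference, M06-2X/6-31G(d)//B3LYP-D3(BJ)/def2-SVP gives a barrier, counted from the separated molecules, that is 1.7 kcal/mol higher, in electronic energy in the gas phase. Next in the row, with B3LYP-D3(BJ)/def2-SVP as the reference, M06-2X/def2-TZVP//B3LYP-D3(BJ)/def2-SVP gives a barrier, counted from the separated molecules, that is 5.2 kcal/mol higher, in electronic energy in the gas phase. With B3LYP-D3(BJ)/def2-SVP as the reference, PBE0-D3(BJ)/def2-SVP//B3LYP-D3(BJ)/def2-SVP gives a barrier, counted from the separated molecules, that is 2.0 kcal/mol lower, in electronic energy in the gas phase.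

Now the barriers themselves, beginning from the level of the geometries. To join C9 to C7 and C2 to N6, the two molecules face a barrier that comes to 21.5 kcal/mol above the separated molecules, in electronic energy at B3LYP-D3(BJ)/def2-SVP in the gas phase. Next in the same order stands a barrier that comes to 23.2 kcal/mol above the separated molecules, in electronic energy at M06-2X/6-31G(d)//B3LYP-D3(BJ)/def2-SVP in the gas phase. The following single point yields a barrier that comes to 26.7 kcal/mol above the separated molecules, in electronic energy at M06-2X/def2-TZVP//B3LYP-D3(BJ)/def2-SVP in the gas phase. The series closes with a barrier that comes to 19.5 kcal/mol above the separated molecules, in electronic energy at PBE0-D3(BJ)/def2-SVP//B3LYP-D3(BJ)/def2-SVP in the gas phase.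

What of the two ends of the path, the starting molecules and the finished ring? The reference level has a reaction energy that comes to -32.6 kcal/mol between the separate, relaxed molecules of the two sides, in electronic energy at B3LYP-D3(BJ)/def2-SVP in the gas phase. Beside it stands a reaction energy that comes to -37.6 kcal/mol between the separate, relaxed molecules of the two sides, in electronic energy at M06-2X/6-31G(d)//B3LYP-D3(BJ)/def2-SVP in the gas phase. The next entry is a reaction energy that comes to -31.4 kcal/mol between the separate, relaxed molecules of the two sides, in electronic energy at M06-2X/def2-TZVP//B3LYP-D3(BJ)/def2-SVP in the gas phase. The series ends with a reaction energy that comes to -42.3 kcal/mol between the separate, relaxed molecules of the two sides, in electronic energy at PBE0-D3(BJ)/def2-SVP//B3LYP-D3(BJ)/def2-SVP in the gas phase.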